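`C/[CH:2]=[CH:4]/[CH:3]=[CH:5]/Cl.O=C(C(F)(F)F)[CH:6]=[CH2:7]`

Six carbon atoms make up the ring in which every bond of this cycloaddition changes at the saddle point: C2, C4, C3 and C5 of the diene `C/C=C/C=C/Cl`, and C6 and C7 of the enone `C=CC(=O)C(F)(F)F`. The labelled equation is `C/[CH:2]=[CH:4]/[CH:3]=[CH:5]/Cl.O=C(C(F)(F)F)[CH:6]=[CH2:7]>>C[C@H:2]1[CH:4]=[CH:3][C@@H:5](Cl)[CH2:7][C@H:6]1C(=O)C(F)(F)F`. Read from the drawn structures, C2-C6 forms and C5-C7 forms. C4-C3 rises to a double bond. C2-C4, C3-C5 and C6-C7 each drop to a single bond. C2 carries the methyl group, C5 the chlorine atom and C6 the trifluoroacetyl group, and the product `C[C@H]1C=C[C@@H](Cl)C[C@H]1C(=O)C(F)(F)F` is a cyclohexene with three stereocentres. The transition state located for this case is endo, with the diene s-cis.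

The structures say which bonds change; they are silent on the height of the saddle point. How high is the barrier, how does the reaction energy come out, and how do both numbers depend on the level chosen for the energy? All geometries, the saddle point and the minima on both sides, were optimised at one level, and every other level is a single point on them. As a convention for what follows, the level is B3LYP-D3(BJ)/def2-SVP in the gas phase and the energies are given in electronic energy, unless something else is named; a barrier is counted from the separated molecules.

At the geometry's own level the cycloaddition has a barrier in electronic energy above the separated molecules at B3LYP-D3(BJ)/def2-SVP in the gas phase that comes to 4.8 kcal/mol. The product side is reached with a -43.3 kcal/mol reaction energy in electronic energy between the separate, relaxed molecules of the two sides at B3LYP-D3(BJ)/def2-SVP in the gas phase.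

The first variation keeps the basis set and leaves out the dispersion term, which gives a barrier in electronic energy above the separated molecules at B3LYP/def2-SVP//B3LYP-D3(BJ)/def2-SVP in the gas phase that comes to 16.6 kcal/mol. Stated as a difference, at B3LYP-D3(BJ)/def2-SVP, in electronic energy, the D3(BJ) dispersion term lowers the barrier, counted from the separated molecules, by 11.8 kcal/mol. The accompanying value for the whole step is a -31.4 kcal/mol reaction energy in electronic energy between the separate, relaxed molecules of the two sides at B3LYP/def2-SVP//B3LYP-D3(BJ)/def2-SVP in the gas phase.

The second variation restores the dispersion term and exchanges the basis set, with a barrier in electronic energy above the separated molecules at B3LYP-D3(BJ)/6-31G(d)//B3LYP-D3(BJ)/def2-SVP in the gas phase that comes to 4.9 kcal/mol. Here, in electronic energy in the gas phase, the change from B3LYP-D3(BJ)/def2-SVP to B3LYP-D3(BJ)/6-31G(d)//B3LYP-D3(BJ)/def2-SVP moves the barrier, counted from the separated molecules, by 0.1 kcal/mol, which counts as about the same. This goes with a -42.2 kcal/mol reaction energy in electronic energy between the separate, relaxed molecules of the two sides at B3LYP-D3(BJ)/6-31G(d)//B3LYP-D3(BJ)/def2-SVP in the gas phase.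

Two further levels remain. One of them yields a barrier in electronic energy above the separated molecules at M06-2X/6-31G(d)//B3LYP-D3(BJ)/def2-SVP in the gas phase that comes to 8.5 kcal/mol, beside a -47.9 kcal/mol reaction energy in electronic energy between the separate, relaxed molecules of the two sides at M06-2X/6-31G(d)//B3LYP-D3(BJ)/def2-SVP in the gas phase. Against the starting value, in electronic energy in the gas phase, the change from B3LYP-D3(BJ)/def2-SVP to M06-2X/6-31G(d)//B3LYP-D3(BJ)/def2-SVP raises the barrier, counted from the separated molecules, by 3.7 kcal/mol. The other yields a barrier in electronic energy above the separated molecules at ωB97X-D/def2-SVP//B3LYP-D3(BJ)/def2-SVP in the gas phase that comes to 9.5 kcal/mol, beside a -49.7 kcal/mol reaction energy in electronic energy between the separate, relaxed molecules of the two sides at ωB97X-D/def2-SVP//B3LYP-D3(BJ)/def2-SVP in the gas phase. For this final entry, in electronic energy in the gas phase, the change from B3LYP-D3(BJ)/def2-SVP to ωB97X-D/def2-SVP//B3LYP-D3(BJ)/def2-SVP raises the barrier, counted from the separated molecules, by 4.7 kcal/mol.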